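The ring in which the bonds change has six atoms, and the reaction as drawn shows all of them: `C/[CH:2]=[CH:9]/[CH:8]=[O:7].C[C:6](C)=[CH:4]c1ccco1>>C[C@@H:2]1[CH:9]=[CH:8][O:7][C:6](C)(C)[C@@H:4]1c1ccco1`. C2, C9, C8 and O7 come from the aldehyde `C/[CH:2]=[CH:9]/[CH:8]=[O:7]`, and C6 and C4 are the two alkene carbons of `C[C:6](C)=[CH:4]c1ccco1`. The step drawn here, read from left to right, is a hetero-Diels-Alder reaction of a heterodiene with an alkene. Two bonds form, C2-C4 and O7-C6. On the drawn structures, C2-C9, C8-O7 and C4-C6 each drop to a single bond, and C9-C8 rises to a double bond. The methyl group stays on C2, the furan ring stays on C4, and C6 keeps its two methyl groups, so the product is a six-membered ring with one oxygen in it, and C2 and C4 are its two stereocentres. The transition state has the endo shape.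

How high is the barrier, and what does that number stand on? Where do you start counting: with the two molecules apart, or with the two sitting together as a complex? And what happens to the number when another method or a solvent comes in?

The setting, unless another is named: electronic energy, ωB97M-V/def2-TZVP//B3LYP-D3(BJ)/def2-SVP, the gas phase, with a barrier measured from the separated molecules. The endo saddle point carries a barrier of 23.3 kcal/mol at ωB97M-V/def2-TZVP//B3LYP-D3(BJ)/def2-SVP in the gas phase, in electronic energy, above the separated molecules. A second starting point is the complex that the two partners form. That zero brings a barrier of 27.6 kcal/mol at ωB97M-V/def2-TZVP//B3LYP-D3(BJ)/def2-SVP in the gas phase, in electronic energy, above the complex of the two partners. The gap between the two zeros comes next. Counted from the complex of the two partners the barrier in electronic energy at B3LYP-D3(BJ)/def2-SVP in the gas phase is 6.8 kcal/mol higher than counted from the separated molecules. The depth of the complex is no sharp number here: in a double-zeta basis close partners borrow each other's basis functions, and that lowers both the complex and the transition state by a few kcal/mol against the separated molecules.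

Now keep the structures and change the method, and the same saddle point carries other numbers. On the geometries optimised at B3LYP-D3(BJ)/def2-SVP, the saddle point's and those of the minima on both sides, the barrier in electronic energy above the separated molecules in the gas phase comes to 17.8 kcal/mol at B3LYP-D3(BJ)/def2-SVP, 21.8 kcal/mol at M06-2X/6-311+G(d,p), 20.2 kcal/mol at M06-2X/6-31G(d), 24.1 kcal/mol at M06-2X/def2-TZVP and 23.3 kcal/mol at ωB97M-V/def2-TZVP. Taken one method at a time, going from B3LYP-D3(BJ)/def2-SVP to M06-2X/6-31G(d)//B3LYP-D3(BJ)/def2-SVP, in electronic energy in the gas phase, raises the barrier, counted from the separated molecules, by 2.4 kcal/mol. Likewise, going from B3LYP-D3(BJ)/def2-SVP to M06-2X/6-311+G(d,p)//B3LYP-D3(BJ)/def2-SVP, in electronic energy in the gas phase, raises the barrier, counted from the separated molecules, by 4.0 kcal/mol. The third shift is this: going from B3LYP-D3(BJ)/def2-SVP to M06-2X/def2-TZVP//B3LYP-D3(BJ)/def2-SVP, in electronic energy in the gas phase, raises the barrier, counted from the separated molecules, by 6.3 kcal/mol.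

Last comes the solvent, which a synthetic chemist picks for every run. Going from the gas phase to a conductor-like polarizable continuum model of toluene at B3LYP-D3(BJ)/def2-SVP, in electronic energy, raises the barrier, counted from the separated molecules, by 1.3 kcal/mol, and going from the gas phase to the SMD (solvation model based on density) continuum model of toluene at B3LYP-D3(BJ)/def2-SVP, in electronic energy, raises the barrier, counted from the separated molecules, by 2.7 kcal/mol. A second pair comes next. Going from the gas phase to a conductor-like polarizable continuum model of acetonitrile at B3LYP-D3(BJ)/def2-SVP, in electronic energy, raises the barrier, counted from the separated molecules, by 2.5 kcal/mol, and going from the gas phase to the SMD (solvation model based on density) continuum model of acetonitrile at B3LYP-D3(BJ)/def2-SVP, in electronic energy, raises the barrier, counted from the separated molecules, by 3.0 kcal/mol.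

Where does all this lead? It leads to the ring `C[C@@H]1C=COC(C)(C)[C@@H]1c1ccco1`. The path shows a -16.6 kcal/mol reaction energy at B3LYP-D3(BJ)/def2-SVP in the gas phase, in electronic energy, between the minima at the two ends of the path. The step has a -23.2 kcal/mol reaction energy at ωB97M-V/def2-TZVP//B3LYP-D3(BJ)/def2-SVP in the gas phase, in electronic energy, between the minima at the two ends of the path.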